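The forecaster's first thought was that a four-membered ring closing from a cumulene and an alkyne would not build both new bonds evenly. What the drawings show is plain enough: `C[N:2]=[C:1]=N.C[C:6]#[CH:8]>>[H]/N=[C:1]1\[C:6](C)=[CH:8][N:2]1C`. Two bonds form, C1-C6 and N2-C8, and the product `[H]/N=[C:1]1\[C:6](C)=[CH:8][N:2]1C` keeps an imine outside a ring of four atoms, with one methyl group on the ring nitrogen and one on the ring carbon next to C1.

Notes on the reasoning, kept short. The forecaster pictured the cumulene as polarised, with its central carbon expected to be poor in electrons and its nitrogen expected to carry lone-pair density. It reasoned that the methyl-bearing alkyne carbon would be the richer and more polarisable end, and that the methyl group would steady positive character developing there (probably a mistake, as the terminal carbon C8 is normally the richer end, and an electrophile bonding to C6 would leave the positive character on C8). The carbon-carbon bond was therefore expected to sit near an ordinary forming distance at the saddle point, while the nitrogen-carbon contact should still be considerably longer. For the barrier, the forecaster argued that bending the triple bond and bending and twisting the cumulene would cost a lot, so the climb should exceed that of ordinary diene cycloadditions. On the position of the saddle point, the forecaster judged that much reorganisation would come afterwards but that one bond would already be substantially made, so it guessed a central transition state.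

Now the calculation. Names to begin with: partner A is `C[N:2]=[C:1]=N`, which bears C1 and N2, and partner B is `[CH:8]#[C:6]C`, which bears C6 and C8. The reacting atoms form a ring of four atoms at the transition state, and the geometry question comes up front. For the carbon-carbon contact, the optimised saddle point has a C1-C6 distance of 1.75 Å at the transition state. The forecast of 2.05 Å for C1-C6 came out 0.30 Å too long. For reference, the same pair of atoms ends at a C1-C6 distance of 1.51 Å at the product end of the path. The other contact comes out as an N2-C8 distance of 2.37 Å at the transition state. On that nitrogen-carbon length, the forecast of 2.50 Å for N2-C8 came out 0.13 Å too long, which counts as a hit. At the end of the path this pair reaches an N2-C8 distance of 1.44 Å at the product end of the path.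

Next, what it costs to get there. A convention to fix for all energies in these notes: barriers are counted from the separated molecules; unless something else is named they are given in electronic energy, in the gas phase, at ωB97M-V/def2-TZVP//B3LYP-D3(BJ)/def2-SVP. At the level of the geometry itself, the climb is a 43.5 kcal/mol barrier in electronic energy above the separated molecules at B3LYP-D3(BJ)/def2-SVP in the gas phase. It splits into parts I want to remember: the 39.4 kcal/mol of electronic energy to distort partner A, the 11.4 kcal/mol of electronic energy to distort partner B and the electronic interaction energy of -7.3 kcal/mol between them add up to the barrier of 43.5 kcal/mol in electronic energy above the separated molecules at B3LYP-D3(BJ)/def2-SVP in the gas phase. Which partner pays is stated directly: the electronic distortion energy of partner B at B3LYP-D3(BJ)/def2-SVP in the gas phase, 11.4 kcal/mol, is smaller than that of partner A, 39.4 kcal/mol. The refined single-point energy yields a 48.4 kcal/mol barrier in electronic energy above the separated molecules at ωB97M-V/def2-TZVP//B3LYP-D3(BJ)/def2-SVP in the gas phase. As to the height, the blind forecast of 38.0 kcal/mol for the barrier in electronic energy above the separated molecules at ωB97M-V/def2-TZVP//B3LYP-D3(BJ)/def2-SVP in the gas phase came out 10.4 kcal/mol too low.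

Last question: how far along is the bonding at the saddle point? A definition is needed here: charges are IAO charges and bond orders are Wiberg bond orders in the IAO basis, at B3LYP-D3(BJ)/def2-SVP. Bond by bond, C1-C6 has made 58% of its change in bond order at the transition state, and N2-C8 has made 21% of its change in bond order. The two bonds that only change their order stand at an N2-C1 bond order of 1.54 and a C6-C8 bond order of 2.25. Electron flow between the fragments is also worth a line: partner A has taken up 0.22 e of charge at the transition state. The path itself is simple, in that the path has a single stage. Averaged, the two forming bonds have made 40% of their change in bond order on average at the transition state. Where that places the saddle point: the blind forecast that the transition state would be central does not hold: the transition state is early.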